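Here is the step on our board: `CN(C)/[CH:9]=[CH:7]/[CH:2]=[CH2:6].FC(F)[CH:8]=[O:5]>>CN(C)[C@H:9]1[CH:7]=[CH:2][CH2:6][O:5][C@@H:8]1C(F)F`. At first sight the forecaster thought that the dimethylamino group on C9 should make the diene electron rich. The forecaster mistakenly reasoned that the largest orbital coefficient should sit on the carbon bearing the nitrogen, whereas in such an aminodiene the end with the larger HOMO coefficient is the far carbon, C6. It reasoned that the difluoromethyl group should make the carbonyl carbon C8 strongly electrophilic. The forecaster expected the small frontier orbital gap of such a pair to hold the barrier low. The forecaster pictured a transition state with marked charge separation, and it pictured the nitrogen supporting positive charge at C9. The forecaster expected C9-C8 to be well developed at the saddle point, and it expected C6-O5 to be only beginning to form. The forecaster guessed a short C9-C8 distance and a long C6-O5 distance. The forecaster concluded that the transition state should be early, since one bond would still be far from formed and the diene would be only partly deplanarized.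

Let us leave all that on the left of the board and work on the right. As drawn, from left to right, this step is a hetero-Diels-Alder reaction of a diene with a heterodienophile. Partner A is `[CH2:6]=[CH:2]/[CH:7]=[CH:9]/N(C)C`, which bears C2, C6, C7 and C9, and partner B is `[O:5]=[CH:8]C(F)F`, which bears O5 and C8. Reading the drawn product, the new ring holds C9, C7, C2, C6, O5 and C8, six atoms in all. The dimethylamino group stays on C9, and the difluoromethyl group stays on C8. We take the questions in the order a person at the board would ask them: the orbitals, the lengths, the bond orders, and then the climb.

We begin with the separate molecules. Partner A has the HOMO of partner A at -5.0 eV at B3LYP-D3(BJ)/def2-SVP and the LUMO of partner A at -0.2 eV at B3LYP-D3(BJ)/def2-SVP. Partner B has the HOMO of partner B at -7.8 eV at B3LYP-D3(BJ)/def2-SVP and the LUMO of partner B at -1.9 eV at B3LYP-D3(BJ)/def2-SVP. Pairing these across the two molecules, the gap from the HOMO of partner B to the LUMO of partner A at B3LYP-D3(BJ)/def2-SVP, 7.6 eV, is larger than the gap from the HOMO of partner A to the LUMO of partner B at B3LYP-D3(BJ)/def2-SVP, 3.1 eV.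

Now we go to the saddle point, the exo one, where the reacting atoms form a ring of six atoms. In the calculation it has a single imaginary frequency of 551i cm-1, and the path runs in one stage. We start with the bond between the two carbons, and the optimised structure has C9-C8 at 2.16 Å at the transition state. The forecast of 2.02 Å for C9-C8 is 0.14 Å shorter than the calculated value and counts as a hit. On the oxygen end we have C6-O5 at 1.88 Å. The forecast of 2.60 Å for C6-O5 is 0.72 Å longer than the calculated value. For scale we write beside them C9-C8 at 1.54 Å at the product end of the path and C6-O5 at 1.42 Å.

Lengths alone give us no common yardstick, so we want a second one. Charges are IAO charges and bond orders are Wiberg bond orders in the IAO basis, at B3LYP-D3(BJ)/def2-SVP. The two forming bonds carry C9-C8 with a bond order of 0.40 at the transition state and C6-O5 with a bond order of 0.47. In the drawing, C7-C2 rises to a double bond, while C9-C7, C2-C6 and C8-O5 each drop to a single bond. Along the old skeleton we find C7-C2 with a bond order of 1.49, C9-C7 with a bond order of 1.29 and C2-C6 with a bond order of 1.36. The carbonyl gives C8-O5 with a bond order of 1.37. Between the partners, partner A has given up 0.31 e of charge at the transition state, and partner B has taken up 0.31 e of charge at the transition state. On the scale of each bond's whole change, C9-C8 stands at 41% of its change in bond order at the transition state, and C6-O5 stands at 48% of its change in bond order. The guess that C9-C8 would be well ahead does not hold: on this scale C6-O5 leads slightly. The two forming bonds have made 45% of their change in bond order on average, with a synchronicity of 0.91 at the transition state. The blind forecast that the transition state would be early does not hold: this is a central transition state.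

That leaves the energies, and we fix the convention on the board. Energies are given in electronic energy at ωB97M-V/def2-TZVP//B3LYP-D3(BJ)/def2-SVP in the gas phase and a barrier is counted from the separated molecules, unless something else is named. Between the two ends of the step lies a -24.4 kcal/mol reaction energy in electronic energy between the separate, relaxed molecules of the two sides at ωB97M-V/def2-TZVP//B3LYP-D3(BJ)/def2-SVP in the gas phase. For the climb itself, we pull the saddle point apart into its two partners. The electronic distortion energy of partner A at B3LYP-D3(BJ)/def2-SVP in the gas phase, 26.6 kcal/mol, is larger than that of partner B, 18.0 kcal/mol. The 26.6 kcal/mol of electronic energy to distort partner A, the 18.0 kcal/mol of electronic energy to distort partner B and the electronic interaction energy of -27.2 kcal/mol between them add up to the barrier of 17.4 kcal/mol in electronic energy above the separated molecules at B3LYP-D3(BJ)/def2-SVP in the gas phase. Across the levels, the barrier in electronic energy above the separated molecules in the gas phase, always with the saddle point and the minima on both sides as optimised at B3LYP-D3(BJ)/def2-SVP, comes to 17.4 kcal/mol at B3LYP-D3(BJ)/def2-SVP, 18.5 kcal/mol at M06-2X/6-31G(d), 21.4 kcal/mol at PBE0-D3(BJ)/def2-TZVP, 27.7 kcal/mol at ωB97X-D/def2-TZVP and 25.8 kcal/mol at ωB97M-V/def2-TZVP. The blind forecast of 13.0 kcal/mol for the barrier in electronic energy above the separated molecules at ωB97M-V/def2-TZVP//B3LYP-D3(BJ)/def2-SVP in the gas phase lies 12.8 kcal/mol under the calculated value.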